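I start with the drawing: `C=C/[CH:6]=[N+:7](\C)[CH2-:2].C[C:5]#[C:8]C(F)F>>C=C[C@H:6]1[N:7](C)[CH2:2][C:5](C)=[C:8]1C(F)F`. Here partner A is `C=C/[CH:6]=[N+:7](/[CH2-:2])C`, which bears C2, C6 and N7, and partner B is `C[C:5]#[C:8]C(F)F`, which bears C5 and C8. C6 carries a vinyl group and one hydrogen. N7 carries a methyl group. C2 is a methylene end. Across the triple bond, C5 carries a methyl group and C8 carries a difluoromethyl group.

The step drawn here, read from left to right, is a 1,3-dipolar cycloaddition of an azomethine ylide to an alkyne.

Now I count the changes. Two bonds form: C6-C8 and C2-C5. C6-N7 drops to a single bond. C8-C5 ends as a double bond. The product ring has five atoms: C6, N7, C2, C5 and C8.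

That leaves me four questions. How long are the new bonds at the saddle point? How far have they come? Which pair of frontier orbitals lies closer in energy? How high is the climb?

I take the geometry now. The optimised saddle point has a single imaginary frequency of 268i cm-1. It also has C6-C8 at 2.57 Å and C2-C5 at 2.37 Å at the transition state.

Next, how far have the bonds come? For this, bond orders are Wiberg bond orders in the IAO basis and charges are IAO charges, at B3LYP-D3(BJ)/def2-SVP. I read a bond order of 0.16 for C6-C8 at the transition state and a bond order of 0.24 for C2-C5. The old bonds stand at a bond order of 1.29 for C6-N7 and a bond order of 2.53 for C8-C5. On average the two forming bonds stand at 20% of their change in bond order. The saddle point is early. Along the path the bonds change in one stage.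

I turn to the orbitals. The gap from the HOMO of partner B to the LUMO of partner A at B3LYP-D3(BJ)/def2-SVP, 6.9 eV, is larger than the gap from the HOMO of partner A to the LUMO of partner B at B3LYP-D3(BJ)/def2-SVP, 4.4 eV. I check the charges on one new bond. At its ylide end I find a charge of -0.34 e on C2 at the reactant end of the path, then a charge of -0.27 e on C2 at the transition state. At its alkyne end I find a charge of 0.01 e on C5 at the reactant end of the path, then a charge of -0.03 e on C5 at the transition state.

Now the energy. I fix the terms: the setting, unless another is named: electronic energy, PBE0-D3(BJ)/def2-TZVP//B3LYP-D3(BJ)/def2-SVP, the gas phase, with a barrier measured from the complex of the two partners. The calculation gives a barrier of 4.4 kcal/mol in electronic energy above the complex of the two partners at PBE0-D3(BJ)/def2-TZVP//B3LYP-D3(BJ)/def2-SVP in the gas phase. Where does the step end? In the calculation it closes with a reaction energy of -74.0 kcal/mol in electronic energy between the minima at the two ends of the path at PBE0-D3(BJ)/def2-TZVP//B3LYP-D3(BJ)/def2-SVP in the gas phase.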